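`CC(=O)OC[C:4](=[CH2:8])[CH-:9][N+:2]#[C:1]C>>CC(=O)OC[C:4]1=[CH:9][N:2]=[C:1](C)[CH2:8]1`

`C[C:1]#[N+:2][CH-:9][C:4](Oc1ccccc1)=[CH2:8]>>C[C:1]1=[N:2][CH:9]=[C:4](Oc2ccccc2)[CH2:8]1`

The two reactions drawn here belong to one class: read from left to right, each is a 1,5-electrocyclisation of a C-vinyl nitrile ylide.

Both reactants share one open chain of five atoms, joined in the order C1, N2, C9, C4, C8. C1 carries a methyl group and is triply bonded to N2, which bears a formal positive charge. C9 carries one hydrogen and a formal negative charge, and C4 is doubly bonded to C8, a methylene end. The two ends of the chain join: C1-C8 forms and closes the ring. No bond breaks as drawn. C1-N2 drops to a double bond, C4-C8 drops to a single bond, and C9-C4 rises to a double bond. The formal charges are gone in the drawn products. One group differs from one member to the other, and it sits on C4, a chain atom whose neighbours stay the same, directly next to C8, one end of the new bond. In the acetoxymethyl member, C4 carries a methylene linked through oxygen to an acetyl group; in the phenoxy member, C4 carries an oxygen linked to a phenyl ring. Each product is a neutral five-membered ring of four carbons and one nitrogen, with the methyl group on C1, a ring methylene at C8, and the varied group still on C4.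

Each structure is optimised at B3LYP-D3(BJ)/def2-SVP, and the harmonic frequencies are computed on it at the same level; two barriers that lie 1.0 kcal/mol or less apart count as too close to call; the barriers are told at B3LYP-D3(BJ)/def2-SVP, in the gas phase, all of them; a barrier means, for both members, the height above the reactant at its lowest located minimum; for the free energies every molecule counts as an ideal gas at 1 atm and 298.15 K.

In electronic energy, the acetoxymethyl member has a barrier of 16.1 kcal/mol and the phenoxy member one of 13.6 kcal/mol; the phenoxy member's is the lower by 2.5 kcal/mol.

In free energy one finds a barrier of 14.8 kcal/mol for the acetoxymethyl member and of 15.0 kcal/mol for the phenoxy member; with 0.2 kcal/mol between the two, the barriers are too close to call.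

The change from electronic energy to free energy moves the acetoxymethyl member's barrier by -1.3 kcal/mol and the phenoxy member's by +1.4 kcal/mol; the gap, the phenoxy member's barrier less the acetoxymethyl member's, goes from -2.5 kcal/mol to +0.2 kcal/mol: a move of 2.7 kcal/mol.

With 112 pairs of 98 reactions of this class counted, barriers move by 0.8 kcal/mol in the median, gaps by 0.4 kcal/mol, each taken without its sign; in eight of ten pairs the gap moves by 1.1 kcal/mol at most; of the 57 pairs whose gap is called in electronic energy, the order is kept in free energy by 43, turned round by 1 and too close to call for 13; this pair is among those counted.

Turning to a further pair of the class, what the gap is in electronic energy serves as the estimate in free energy, and 1.1 kcal/mol is what eight of ten keep within; a barrier by itself moves by 0.8 kcal/mol in the median, at least twice as far as a gap (0.4 kcal/mol); the 1.1 kcal/mol comes from the spread of the gaps' moves and holds nothing of the error of the harmonic treatment.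

This pair's gap moves by 2.7 kcal/mol, beyond the 1.1 kcal/mol that eight of ten keep; the phenoxy member has the lower barrier in electronic energy; in free energy the two are too close to call.

How often such an estimate holds was counted on some computed cases of the class; for further cases it may hold less often.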